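`[H]/N=[C:6](\N)[C:9](=C)[CH2:4][O:7]O`

The bonds to be made and broken stand between C6, C9, C4 and O7 in `[H]/N=[C:6](\N)[C:9](=C)[CH2:4][O:7]O>>C=[C:9]=[CH2:4].[H]/N=[C:6](\N)[O:7]O`. This step is classed by the bonds that change in it: a carbon-oxygen bond forms, a carbon-carbon bond breaks, a carbon-oxygen bond breaks and a carbon-carbon single bond becomes a double bond; the other members are steps that start from one molecule, taken from two public data sets and computed anew, that share this pattern. For the class it counts which bonds change and which of them share an atom, nothing else in the molecule; no member has more than 10 non-hydrogen atoms. The reactant is an open-chain hydroperoxide with an amidine unit at one end of its carbon skeleton. C6 is the amidine carbon: it carries an imino group, an amino group and C9. C9 is an alkene carbon, joined by a double bond to a terminal methylene group and by single bonds to C6 and C4. C4 is a methylene carbon that links C9 to O7, and O7 carries the second oxygen atom, which ends the chain as a hydroxyl group. Along this chain O7 stands three bonds from C6. The new bond C6-O7 joins these two atoms, C6-C9 breaks, and C4-O7 breaks. At the saddle point the reacting atoms C4, C9, C6 and O7 form a ring of four atoms. One molecule gives two products. C4-C9 rises to a double bond, and C9 is now the central carbon of allene, with a methylene end on each side. In the other product C6 bears O7 in place of C9, and the hydroperoxide group now stands on the amidine carbon. Counted from the minimum at the reactant end of the path: electronic energies, gas phase, geometries from B3LYP-D3(BJ)/def2-SVP throughout. 88.5 kcal/mol at B3LYP/def2-SVP, 88.2 kcal/mol at B3LYP-D3(BJ)/def2-SVP: this step's barrier moves by -0.3 kcal/mol between the two. Of its class 343 steps are computed alike: for them that move has a median of -0.1 kcal/mol, and eight of ten lie between -0.8 kcal/mol and +0.4 kcal/mol: this step lies inside that span. In the median the class hardly moves, by -0.1 kcal/mol: what matters is the allowance; take the barrier at B3LYP/def2-SVP of a next step computed alike and add the median of its class; the barrier at B3LYP-D3(BJ)/def2-SVP should lie within 0.7 kcal/mol of that: of the steps counted, eight of ten or more bear that out. If nothing is added, this step's barrier at B3LYP/def2-SVP is 0.3 kcal/mol off the one at B3LYP-D3(BJ)/def2-SVP; the sum with the median, 88.4 kcal/mol, is 0.2 kcal/mol off, within the allowance. This step belongs to the 343 steps counted.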